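Student: The data set holds two channels from one reactant with what looks like the same bond list. What sets them apart, and how high is each barrier?

Tutor: Begin with the drawings. Both channels have the same reactant, `C=[C:9]1O[C:7](C)=[C:4](O)[C:1]1=[O:6]`. It is a five-membered ring made of C9, the ring oxygen, C7, C4 and C1. C9 carries a methylene group outside the ring, C7 carries a methyl group, C4 carries a hydroxyl group, and C1 is the carbonyl carbon, double-bonded to O6. Channel 2 is drawn as `C=[C:9]1O[C:7](C)=[C:4](O)[C:1]1=[O:6]>>C=[C:9]1O[C:7]1(C)[C:4](O)=[C:1]=[O:6]`. Channel 1 is drawn as `C=[C:9]1O[C:7](C)=[C:4](O)[C:1]1=[O:6]>>C=[C:9]1O[C@:7]1(C)[C:4](O)=[C:1]=[O:6]`.

Read the two drawings side by side. In each, C7-C9 forms. In each, C1-C9 breaks. C4-C7 drops to a single bond, and C4-C1 rises to a double bond. In the product C9, the ring oxygen and C7 make a three-membered ring, and C1 sits at the middle of a chain of two double bonds that runs from C4 to O6. The bond lists are the same, so the channels go by their names alone. The one thing that differs in the drawings is C7: the product of channel 1, `C=[C:9]1O[C@:7]1(C)[C:4](O)=[C:1]=[O:6]`, is written with a stereo mark at that carbon, and the product of channel 2, `C=[C:9]1O[C:7]1(C)[C:4](O)=[C:1]=[O:6]`, is written with none. C7 has four different neighbours in the product: the ring oxygen, C9, the methyl group and C4. The product has no other stereocentre and the reactant is achiral, so the two channels are one and the same reaction, which gives both enantiomers. Any gap between the channels' numbers comes only from the shapes of the structures computed, not from the hand or stereo mark drawn.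

The reacting atoms C9, C7, C4 and C1 form a ring of four atoms at each transition state. Three questions are open. How long are the forming and the breaking bond at each saddle point? Do the two saddle points differ anywhere? And how high does each stand?

Take the geometry of channel 2. The calculation gives that C1-C9 at the transition state of channel 2, 1.97 Å, is longer than C7-C9, 1.66 Å. For the other saddle point it gives that C1-C9 at the transition state of channel 1, 1.98 Å, is longer than C7-C9, 1.68 Å.

Before any word on charges, a convention: by bond order is meant the Wiberg bond order in the IAO basis, by charge the IAO charge, at B3LYP-D3(BJ)/def2-SVP on the data set's geometries. Setting the two saddle points against each other, the calculation finds that the two channels are about the same in the C7-C9 distance, the C1-C9 distance, the charge on C9 and the charge on C7, all at the transition state. On where each saddle point lies between its two sides, the transition state is late in both channels.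

Is there an atom on which the two differ? C1 is the carbon that lets go of C9 and becomes the central carbon of the chain of two double bonds. On that atom the calculation finds that the charge on C1 at the transition state of channel 1, 0.34 e, is more positive than that at the transition state of channel 2, 0.31 e.

Now the energies, and a second convention: what follows is electronic energy at B3LYP-D3/TZVP in the gas phase wherever nothing else is named, with each barrier counted from the reactant as the data set optimised it on its own. The energies are the RGD1 data set's own, at B3LYP-D3/TZVP; the set assigned each saddle point to its reaction with a trained classifier and reports no path followed from any of them at a DFT level; bond orders and charges are ours, at B3LYP-D3(BJ)/def2-SVP on the data set's geometries.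

How do the two product sides stand? According to the calculation, the reaction energy in electronic energy at B3LYP-D3/TZVP in the gas phase (between the molecules of the two sides, each as the data set optimised it on its own) on channel 1, 53.0 kcal/mol, and that on channel 2, 53.0 kcal/mol, are about the same.

That leaves the barriers themselves. By the calculation, going from channel 1 to channel 2 lowers the barrier in electronic energy at B3LYP-D3/TZVP in the gas phase (above the reactant as the data set optimised it on its own) by 1.2 kcal/mol, from 86.1 kcal/mol to 84.9 kcal/mol. On the verdict, channel 2 has a lower computed barrier than channel 1, of the channels that the data set holds from this reactant, but that only ranks saddle points of the same reaction and is not a choice between products.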